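Which bonds have to change in `C[C:7]1=[C:6](C)[C@@H:8](Cc2ccccc2)[C:3]1=O>>C[C:7](/[C:6](C)=[CH:8]\Cc1ccccc1)=[C:3]=O`? C3-C8 breaks. C3-C7 rises to a double bond, C6-C8 rises to a double bond, and C7-C6 drops to a single bond. The reactant has a ring of four carbon atoms: C3 carries the oxygen, C6 and C7 each carry a methyl group, and C8 carries the benzyl group. In the product these atoms form an open chain, and C3 keeps its oxygen.

As drawn, from left to right, this step is an electrocyclic ring opening of a cyclobutenone to a vinylketene.

How high is the saddle point between these two structures? Is there one number for it, or several? And from which zero does the count start?

Take the convention of the count to begin with: the level is ωB97M-V/def2-TZVP//B3LYP-D3(BJ)/def2-SVP in the gas phase and the energies are given in electronic energy, unless something else is named; a barrier is counted from the reactant at its lowest located minimum. On that basis the step meets a barrier in electronic energy above the reactant at its lowest located minimum at ωB97M-V/def2-TZVP//B3LYP-D3(BJ)/def2-SVP in the gas phase that comes to 33.9 kcal/mol.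

What becomes of this number as further terms enter? With the zero-point term included, the step has a barrier in electronic energy with zero-point energy above the reactant at its lowest located minimum at ωB97M-V/def2-TZVP//B3LYP-D3(BJ)/def2-SVP in the gas phase that comes to 32.2 kcal/mol.

The next kind of energy is enthalpy, and for it the calculation has a barrier in enthalpy above the reactant at its lowest located minimum at ωB97M-V/def2-TZVP//B3LYP-D3(BJ)/def2-SVP in the gas phase that comes to 32.2 kcal/mol.

Free energy is the next kind along, and here the step shows a barrier in free energy (harmonic, 1 atm) above the reactant at its lowest located minimum at ωB97M-V/def2-TZVP//B3LYP-D3(BJ)/def2-SVP in the gas phase that comes to 32.5 kcal/mol.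

What about the low modes? Their treatment is a choice of its own, and the alternative treatment brings a barrier in free energy (low modes after Grimme, 1 atm) above the reactant at its lowest located minimum at ωB97M-V/def2-TZVP//B3LYP-D3(BJ)/def2-SVP in the gas phase that comes to 32.3 kcal/mol.

One choice remains among the kinds of energy. The standard state of a free energy for a dissolved species is the reference concentration to which that free energy refers. On this footing the saddle point carries a barrier in free energy (harmonic, 1 M) above the reactant at its lowest located minimum at ωB97M-V/def2-TZVP//B3LYP-D3(BJ)/def2-SVP in the gas phase that comes to 32.5 kcal/mol. With the alternative treatment of the low modes, it carries a barrier in free energy (low modes after Grimme, 1 M) above the reactant at its lowest located minimum at ωB97M-V/def2-TZVP//B3LYP-D3(BJ)/def2-SVP in the gas phase that comes to 32.3 kcal/mol.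

Which zero lies under these counts? The reactant is one molecule. The minimum at the end of the path is a starting point of its own, and from there the step has a barrier in electronic energy above the minimum at the reactant end of the path at ωB97M-V/def2-TZVP//B3LYP-D3(BJ)/def2-SVP in the gas phase that comes to 33.9 kcal/mol.

Where does the step lead?

The step has a reaction energy of 7.0 kcal/mol in electronic energy between the minima at the two ends of the path at B3LYP-D3(BJ)/def2-SVP in the gas phase.

The path closes with a reaction energy of 8.4 kcal/mol in electronic energy between the minima at the two ends of the path at ωB97M-V/def2-TZVP//B3LYP-D3(BJ)/def2-SVP in the gas phase.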